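The forecaster could see the two drawn structures, the list of bonds that change, and the level and medium asked for. It could see no energy, no length and no bond order from the calculation.

What do the structures show? The reactant is `N/[C:6](O)=[CH:7]\N[C:5](=O)[OH:9]` and the product is `N[C:6](O)([OH:9])[CH:7]1N[C:5]1=O`. C7 is joined through a nitrogen atom to the carboxyl carbon C5, which carries the hydroxyl oxygen O9. In the step C5-C7 forms, and a ring of three atoms is the result. C6-O9 forms as well, and C5-O9 breaks. C6-C7 drops to a single bond. The hydroxyl group thus moves from C5 to C6.

What did the forecaster make of this? The forecaster reasoned that a conjugated open chain is traded for a small-ring lactam and that the step should therefore cost energy. From that cost it expected a transition state that looks like the product and lies late on the path. The forecaster thought that the amino and hydroxyl groups on C6 would help C7 to attack C5. It also expected the hydroxyl group on C5 to be a poor group to lose unaided, and it expected poor overlap for the shift of O9 across four centres. The forecaster concluded that the barrier should be very high. For a late saddle point it expected both forming bonds to be fairly short already.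

How long are the changing bonds at the saddle point? There the reacting atoms form a ring of four atoms, and the optimised structure has C5-C7 measuring 1.51 Å at the transition state. The forecast of 1.85 Å for C5-C7 came out 0.34 Å too long. The other new bond appears as C6-O9 measuring 1.94 Å. On this second distance, the forecast of 1.90 Å for C6-O9 came out 0.04 Å too short, which counts as a hit. The bond being given up shows C5-O9 measuring 1.74 Å.

Which motion carries the molecule over the top? The saddle point has a single imaginary frequency of 472i cm-1. Within that mode, C6-O9 makes up 50% of the stretching of the three forming and breaking bonds in the imaginary mode, and C5-O9 makes up 47% of the stretching of the three forming and breaking bonds in the imaginary mode.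

How high is the barrier? For the energies, what follows is electronic energy at ωB97M-V/def2-TZVP on geometries from B3LYP-D3(BJ)/def2-SVP in the gas phase wherever nothing else is named, with each barrier counted from the minimum at the reactant end of the path. The climb comes out as a barrier in electronic energy above the minimum at the reactant end of the path at ωB97M-V/def2-TZVP//B3LYP-D3(BJ)/def2-SVP in the gas phase that comes to 76.0 kcal/mol. The blind forecast of 62.0 kcal/mol for the barrier in electronic energy above the minimum at the reactant end of the path at ωB97M-V/def2-TZVP//B3LYP-D3(BJ)/def2-SVP in the gas phase came out 14.0 kcal/mol too low.

How far have the bonds come? Here bond orders are Wiberg bond orders in the IAO basis and charges are IAO charges, at B3LYP-D3(BJ)/def2-SVP. In the calculation C5-C7 has covered 89% of the way to its product bond order at the transition state, while C6-O9 has covered 38% of the way to its product bond order. For the breaking bond, C5-O9 has covered 53% of the way to its product bond order. Over the set, the three forming and breaking bonds have made 60% of their change in bond order on average. As to where the saddle point lies, the blind forecast that the transition state would be late holds: this is a late transition state.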